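Start with the drawing on the board: `[CH2:1]=[N+:8]=[N-:7].CCO[C:2]#[CH:5]>>CCO[C:2]1=[CH:5][CH2:1][N:8]=[N:7]1`. What sits on the reacting atoms? The alkyne carbon C2 carries an ethoxy group through its oxygen, and its neighbour C5 carries a hydrogen. On the other side, `[CH2:1]=[N+:8]=[N-:7]` offers its methylene carbon C1 at one end and its terminal nitrogen N7 at the other, with N8 between them. Now change one thing. In the second member the alkyne is `O=[N+]([O-])c1ccc([C:2]#[CH:5])cc1`, with a 4-nitrophenyl group on C2 in place of the ethoxy group. You are changing a group directly on an atom that gains a bond, and everything else stays as drawn. Two bonds form, C1-C5 and N7-C2, and the product holds a ring of five atoms.

What would you expect from these structures alone? The forecaster reasoned that the filled orbital of the methylene end would attack and that the empty orbital of the alkyne would set the barrier. The forecaster argued that the 4-nitrophenyl group would pull electron density away and lower that empty orbital. The forecaster expected that orbital to have its larger lobe on C5 and to meet C1 there. The forecaster thought the ethoxy group would give electrons, raise the empty orbital and move the larger lobe onto C2. The forecaster concluded that the 4-nitrophenyl member would have the lower barrier, and it guessed a definite size for the gap.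

Here the level is ωB97M-V/def2-TZVP//B3LYP-D3(BJ)/def2-SVP in the gas phase, energies are told in electronic energy and a barrier is measured from the separated molecules, save where something else is named. On the direction of the effect, the blind forecast that the 4-nitrophenyl member would have the lower barrier holds: the barrier in electronic energy above the separated molecules at ωB97M-V/def2-TZVP//B3LYP-D3(BJ)/def2-SVP in the gas phase for the ethoxy member, 18.2 kcal/mol, is higher than that for the 4-nitrophenyl member, 14.9 kcal/mol. As for the size of the gap, the blind forecast of 6.0 kcal/mol for the gap by which the 4-nitrophenyl member would lie below the other, both barriers taken in electronic energy above the separated molecules at ωB97M-V/def2-TZVP//B3LYP-D3(BJ)/def2-SVP in the gas phase, came out 2.7 kcal/mol too large. In the calculation, then, the barrier in electronic energy above the separated molecules at ωB97M-V/def2-TZVP//B3LYP-D3(BJ)/def2-SVP in the gas phase of the 4-nitrophenyl member lies 3.3 kcal/mol below that of the ethoxy member.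

Now open up the transition states. Charges are IAO charges and bond orders are Wiberg bond orders in the IAO basis, at B3LYP-D3(BJ)/def2-SVP. The transition state is early in both members. Where should you look? The changed group stands on C2. Start with N7-C2, the new bond at that carbon. N7-C2 at the transition state of the ethoxy member, 2.51 Å, is shorter than that bond at the transition state of the 4-nitrophenyl member, 2.58 Å. What about the new bond at C5? C1-C5 at the transition state of the 4-nitrophenyl member, 2.15 Å, is shorter than that bond at the transition state of the ethoxy member, 2.24 Å. At the transition state of the 4-nitrophenyl member, C1-C5 is further along than N7-C2. And where does each reaction end? The reaction energy in electronic energy between the separate, relaxed molecules of the two sides at ωB97M-V/def2-TZVP//B3LYP-D3(BJ)/def2-SVP in the gas phase for the 4-nitrophenyl member, -58.1 kcal/mol, is higher than that for the ethoxy member, -66.0 kcal/mol.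

Now the charges, atom by atom. At C2, where the group stands, the charge on C2 at the transition state of the ethoxy member, 0.09 e, is more positive than that at the transition state of the 4-nitrophenyl member, -0.07 e. Its partner in the new bond is N7, and there the charge on N7 at the transition state of the ethoxy member, -0.14 e, is more negative than that at the transition state of the 4-nitrophenyl member, -0.07 e. The methylene carbon comes next: the charge on C1 at the transition state of the ethoxy member, -0.28 e, and that at the transition state of the 4-nitrophenyl member, -0.28 e, are about the same. That leaves C5, next door to the changed carbon: the charge on C5 at the transition state of the 4-nitrophenyl member, -0.21 e, is more positive than that at the transition state of the ethoxy member, -0.33 e. Does the barrier go along with the charge on C5 in this pair?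

In this pair the lower barrier in electronic energy above the separated molecules at ωB97M-V/def2-TZVP//B3LYP-D3(BJ)/def2-SVP in the gas phase goes with the less negative charge on C5 at the transition state.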